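The question is which bonds change in this step and how high its barrier stands. In `CC[S:8]([CH2:6][CH3:2])=[N:7]C(=O)C(F)F`, sulfur S8 bears two ethyl groups and a double bond to nitrogen N7. N7 carries a difluoroacetyl group: the carbonyl carbon is bonded directly to N7, and the carbon next to it bears two fluorine atoms and one hydrogen. The reaction as drawn is `CC[S:8]([CH2:6][CH3:2])=[N:7]C(=O)C(F)F>>[CH2:2]=[CH2:6].CC[S:8][NH:7]C(=O)C(F)F`. The step drawn here, read from left to right, is a syn elimination of a sulfilimine over five centres, the nitrogen taking the beta hydrogen, giving an alkene and a sulfenamide.

Only one ethyl group takes part. Its methylene carbon C6 is bonded to S8, and its methyl carbon C2 bears H2 and two further hydrogens. N7 is bonded to S8, S8 to C6, C6 to C2 and C2 to H2, an open chain of five atoms in the reactant. Along this chain, H2-C2 breaks and C6-S8 breaks, H2-N7 forms, and C2-C6 rises to a double bond. One product is the alkene `[CH2:2]=[CH2:6]`, with C2 and C6 as its two methylene ends. The other is `CC[S:8][NH:7]C(=O)C(F)F`, where N7 bears the former H2 and the difluoroacetyl group, and S8 bears the remaining ethyl group, with the sulfur-nitrogen bond now drawn single.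

B3LYP-D3(BJ)/def2-SVP for energies, geometries and harmonic frequencies alike, an ideal gas at 298.15 K and 1 atm; in this class one molecule passes through the saddle point, and barriers count from the reactant at its lowest located minimum. From electronic to Gibbs free energy a barrier adds three changes: zero-point energy, thermal enthalpy, and entropy times minus the temperature. The correction of -3.4 kcal/mol carries this step's electronic barrier, 23.1 kcal/mol, to the barrier in free energy, 19.7 kcal/mol. The median of the corrections over 95 counted steps of this class is -3.6 kcal/mol; between -4.2 kcal/mol and -3.1 kcal/mol lie four of five; the step told here lies inside that range. The rule to carry over: electronic barrier less 3.6 kcal/mol gives the barrier in free energy, within 0.6 kcal/mol for at least four in five counted steps. On this step the rule predicts 19.5 kcal/mol, the calculation finds 19.7 kcal/mol, 0.2 kcal/mol away, inside the margin. B3LYP-D3(BJ)/def2-SVP puts this step's electronic barrier too low: on the same geometries ωB97M-V/def2-TZVP gives 35.2 kcal/mol.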